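Notes to self on `C[C:4](=O)[N:7](C)[O:8][NH2:1]>>[H]/[N:1]=[O+:8]/[N-:7]C.C[CH:4]=O`. Start with what sits where in the reactant `C[C:4](=O)[N:7](C)[O:8][NH2:1]`. C4 is the acetyl carbon: it carries a methyl group, the carbonyl oxygen and N7. N7 carries a methyl group of its own and O8. O8 links N7 to N1, and N1 is a terminal amino nitrogen with two hydrogens, one of them H1. So the chain of reacting atoms runs C4, N7, O8, N1, H1.

On the product side, H1 ends up on C4 and the acetyl unit leaves as `C[CH:4]=O`. What stays is the three-atom chain N7, O8, N1, drawn as `[H]/[N:1]=[O+:8]/[N-:7]C` with a negative formal charge on N7 and a positive one on O8. Reading off the bonds: C4-H1 forms, N7-C4 breaks, N1-H1 breaks. N1-O8, drawn single in the reactant, rises to a double bond in the product.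

For H1 to reach C4 while N7-C4 breaks, the two ends of that chain have to meet. At the saddle point the reacting atoms form a ring of five atoms.

Open questions for these notes. How high is the barrier for this hydrogen shift with loss of the acetyl unit? What does each level give for it, with the saddle point and the minima on both sides kept as optimised? What does the product side cost?

Convention before any energy: the level is B3LYP-D3(BJ)/def2-SVP in the gas phase and the energies are given in electronic energy, unless something else is named; a barrier is counted from the minimum at the reactant end of the path.

On the barrier, keeping the structures of the saddle point and of the minima on both sides as B3LYP-D3(BJ)/def2-SVP gave them, the barrier in electronic energy above the minimum at the reactant end of the path in the gas phase is 75.8 kcal/mol at B3LYP-D3(BJ)/def2-SVP, 87.9 kcal/mol at M06-2X/def2-TZVP and 84.8 kcal/mol at ωB97M-V/def2-TZVP.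

Now the reaction energies. With the geometry's own level, the step has a reaction energy in electronic energy between the minima at the two ends of the path at B3LYP-D3(BJ)/def2-SVP in the gas phase that comes to 62.9 kcal/mol. The single points then yield a reaction energy in electronic energy between the minima at the two ends of the path at M06-2X/def2-TZVP//B3LYP-D3(BJ)/def2-SVP in the gas phase that comes to 70.4 kcal/mol. The third value is a reaction energy in electronic energy between the minima at the two ends of the path at ωB97M-V/def2-TZVP//B3LYP-D3(BJ)/def2-SVP in the gas phase that comes to 68.1 kcal/mol.

Now the shifts against the geometry's own level, same order of levels. In electronic energy in the gas phase, the change from B3LYP-D3(BJ)/def2-SVP to M06-2X/def2-TZVP//B3LYP-D3(BJ)/def2-SVP raises the barrier, counted from the minimum at the reactant end of the path, by 12.1 kcal/mol. In electronic energy in the gas phase, the change from B3LYP-D3(BJ)/def2-SVP to ωB97M-V/def2-TZVP//B3LYP-D3(BJ)/def2-SVP raises the barrier, counted from the minimum at the reactant end of the path, by 9.0 kcal/mol.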